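I begin with what the forecaster could see, and what not. It saw the two reactants, `C=[N:1][CH:3]=C` and `[H]/[N:8]=[C:2](/C)O`, and the single product, `C=[N:1][NH:8][C:2](C)(O)[CH:3]=C`. It was told which bonds change, and it was told the method and the medium. It saw no number from the calculation.

I read the structures myself. In the reactants C3 is bonded to N1, and C2 is double-bonded to N8. In the product C3 sits on C2, and N8 sits on N1. So C2-C3 forms, N8-N1 forms, and C3-N1 breaks. C2 carries a methyl group and a hydroxyl group on both sides. The four reacting atoms C2, N8, N1 and C3 make a ring of four at the transition state. That much I commit to.

Now the forecast. The forecaster reasoned that a four-centre exchange has poor orbital overlap and demands much distortion, so the barrier should be high. It expected that barrier to lie well above what a six-centre cycloaddition would need. The forecaster pictured the lone pair on N8 attacking N1 as C3-N1 loosens, so that N8-N1 should be well developed at the transition state. It expected C3-N1 to be well stretched there. The forecaster thought the product has a weak nitrogen-nitrogen single bond and a tetrasubstituted carbon, so that the energy change should be small. From this it expected a central transition state.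

Now the calculation, geometry before anything else. The saddle point shows lengths of 1.84 Å for C2-C3 and 1.68 Å for N8-N1 and 1.50 Å for C3-N1 at the transition state.

How far has each bond changed? I need a measure: the bond orders are of Wiberg's kind, in the IAO basis and the charges are IAO charges, at B3LYP-D3(BJ)/def2-SVP on the data set's geometries. On the breaking bond: C3-N1 stands at 19% of its change in bond order at the transition state. On the two forming bonds: C2-C3 stands at 55% of its change in bond order, and N8-N1 stands at 68% of its change in bond order. Set against the breaking bond: at the transition state, C2-C3 is further along than C3-N1, and at the transition state, N8-N1 is further along than C3-N1. As an average: the three forming and breaking bonds have made 47% of their change in bond order on average at the transition state. The calculation also gives a synchronicity of 0.70 at the transition state.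

Next the energies. A convention is needed: unless something else is named, an energy here is an electronic energy at B3LYP-D3/TZVP in the gas phase, and a barrier is counted from the separate reactants, each as the data set optimised it on its own. The energies are the RGD1 data set's own, at B3LYP-D3/TZVP; the set assigned the saddle point to this reaction with a trained classifier and reports no path followed from it at a DFT level; bond orders and charges are ours, at B3LYP-D3(BJ)/def2-SVP on the data set's geometries.

The calculation gives an 82.1 kcal/mol barrier in electronic energy at B3LYP-D3/TZVP in the gas phase (above the separate reactants, each as the data set optimised it on its own). For the two sides it gives a reaction energy in electronic energy at B3LYP-D3/TZVP in the gas phase (between the molecules of the two sides, each as the data set optimised it on its own) that comes to 12.2 kcal/mol. For the way back it gives a reverse barrier of 69.8 kcal/mol in electronic energy at B3LYP-D3/TZVP in the gas phase (above the product as the data set optimised it on its own).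

Now the verdicts, one item at a time. On the place of the saddle point: the blind forecast that the transition state would be central holds: the saddle point is central. On the new nitrogen-nitrogen bond: the blind forecast of 1.75 Å for N8-N1 at the transition state was 0.07 Å too long, which counts as a hit. On the breaking bond: the forecast of 2.05 Å for C3-N1 was 0.55 Å too long. On the height of the step: the blind forecast of 42.0 kcal/mol for the barrier in electronic energy at B3LYP-D3/TZVP in the gas phase (above the separate reactants, each as the data set optimised it on its own) was 40.1 kcal/mol too low.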